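Exam task: trace the step `COC(=O)c1ccc([C@@H:1]2[CH2:8][C:2](C(F)(F)F)=[N:9]2)cc1>>COC(=O)c1ccc(/[CH:1]=[N:9]/[C:2](C(F)(F)F)=[CH2:8])cc1` along its path, from the reactant end to the product end, and give the height of its barrier.

The reactant holds a four-membered ring with one nitrogen and three carbons. C1 carries one hydrogen and a benzene ring, and that benzene ring bears the methyl ester group para to C1. C1 is bonded to C8 and to N9. C8 is a methylene carbon that links C1 to C2, and both of its hydrogens stay on it in the product. C2 carries the trifluoromethyl group and is drawn with a double bond to N9. In the product the chain runs C1, N9, C2, C8, with the benzene ring still on C1 and the trifluoromethyl group still on C2. The reactant has one double bond among these four atoms, between C2 and N9; the product has two, between C1 and N9 and between C2 and C8. Comparing the two sides, C8-C1 breaks, N9-C1 rises to a double bond, C8-C2 rises to a double bond, and C2-N9 drops to a single bond.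

The step drawn here, read from left to right, is a four-electron ring opening of a 1-azetine.

Throughout, the charges are IAO charges and the bond orders are of Wiberg's kind, in the IAO basis. Along the path the bonds change in one stage. For the energies, unless something else is named, an energy here is an electronic energy at B3LYP-D3(BJ)/def2-SVP in the gas phase, and a barrier is counted from the minimum at the reactant end of the path.

The open matters are the place of the transition state, the height of the barrier and the progress of C8-C1. Where does the transition state lie? The transition state lies at 39% of the stretch of the path in which the bonds change. The bond to watch at that place is C8-C1. 39% into the stretch of the path in which the bonds change, the electronic energy at B3LYP-D3(BJ)/def2-SVP in the gas phase stands at 26.1 kcal/mol above the minimum at the reactant end of the path; C8-C1 is 2.09 Å long (bond order 0.56).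

How high is the barrier? The climb comes out as a 26.1 kcal/mol barrier in electronic energy above the minimum at the reactant end of the path at B3LYP-D3(BJ)/def2-SVP in the gas phase, beside a 30.5 kcal/mol barrier in electronic energy above the minimum at the reactant end of the path at ωB97M-V/def2-TZVP//B3LYP-D3(BJ)/def2-SVP in the gas phase.

How far has the bond change come at the transition state? Judged by how far the bond change has come at the transition state, 44% (under 40% early, over 60% late), the transition state is central; the per cent of the stretch says where it lies on the way, which is another measure. At which place on the path does C8-C1 pass the midpoint of its change? C8-C1 reaches half of its change at 43% of the stretch of the path in which the bonds change.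

The next place to read is on the same bond, C8-C1. 96% into the stretch of the path in which the bonds change, the electronic energy at B3LYP-D3(BJ)/def2-SVP in the gas phase stands at 5.9 kcal/mol above the minimum at the reactant end of the path; C8-C1 is 2.53 Å long (bond order 0.12).

The point at 96% of that stretch is not the path's end: its energy stands 20.0 kcal/mol above the minimum at the product end of the path. The step comes with a reaction energy of -14.1 kcal/mol in electronic energy between the minima at the two ends of the path at B3LYP-D3(BJ)/def2-SVP in the gas phase.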